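Take the drawing and read off the groups at the reacting atoms: `CC[C:6](C)=[C:7]=O.C[C:2]1=[CH:9]C1>>CC[C@:6]1(C)[C:7](=O)[C@H:9]2C[C@@:2]12C`. The step drawn here, read from left to right, is a [2+2] cycloaddition of a ketene with an alkene to a cyclobutanone. What do you see on the ketene? C6 carries an ethyl group and a methyl group and is double-bonded to C7, and C7 is double-bonded to oxygen. Now the other molecule, `C[C:2]1=[CH:9]C1`: what is it? You have a three-membered ring of carbons with a double bond, C9-C2, inside it. C2 carries a methyl group, C9 carries one hydrogen, and the third ring atom is a methylene carbon joined to both. Which bonds must change? Two bonds form: C6-C2 closes between the ethyl-bearing carbon and the methyl-bearing ring carbon, and C7-C9 closes between the carbonyl carbon and the ring carbon with the hydrogen. C6-C7 drops to a single bond, and C9-C2 drops to a single bond. What do you get in `CC[C@:6]1(C)[C:7](=O)[C@H:9]2C[C@:2]21C`? You get a ring of four carbons, C6, C7, C9 and C2, sharing C9-C2 with the three-membered ring. The product is drawn with defined stereocentres at C6, C9 and C2. The zero of every barrier is the separated molecules; one level serves throughout, B3LYP-D3(BJ)/def2-SVP, and the energies are electronic; the structures are the gas-phase ones throughout, and a solvent model is laid on them in single-point calculations. For this step the calculation gives a barrier of 19.1 kcal/mol in the gas phase and of 17.7 kcal/mol in a conductor-like polarizable continuum model of toluene, a shift of -1.4 kcal/mol with the change of medium. Across the 79 steps counted in this class, the median of the shifts is -1.7 kcal/mol, and -3.1 kcal/mol to -0.9 kcal/mol is the span of eight in ten; this step belongs to those counted and lies within that span. With a further step of the class in view, the barrier in the gas phase less 1.7 kcal/mol serves as the estimate of the one in the conductor-like model of toluene, the margin being 1.4 kcal/mol, the farthest that the span runs from its median; the margin is as wide as the shift scatters in the class and says nothing of a model's accuracy; more than half of the median shift is margin here (1.4 kcal/mol of 1.7 kcal/mol): the direction carries to a further step, the size much less so. Worked through for this step, 19.1 kcal/mol less 1.7 kcal/mol equals 17.4 kcal/mol, and the calculation in the conductor-like model of toluene has 17.7 kcal/mol, and that leaves 0.3 kcal/mol, inside the margin; the barrier in the gas phase, left as it is, lies 1.4 kcal/mol from the value computed in the conductor-like model of toluene.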